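`CC[S@@:3](=O)[O:9][C:6](C)(C)[C:1]#[CH:7]>>CC[S:3](=O)([CH:7]=[C:1]=[C:6](C)C)=[O:9]`

`COC[S@@:3](=O)[O:9][C:6](C)(C)[C:1]#[CH:7]>>COC[S:3](=O)([CH:7]=[C:1]=[C:6](C)C)=[O:9]`

The pair shown is made of two reactions of a single class: from left to right as drawn, a [2,3] rearrangement of a propargyl sulfinate to an allenyl sulfone each time.

The two reactions differ in one group: the ethyl member carries an ethyl group on S3, and the methoxymethyl member carries a methoxymethyl group on S3. On the left-hand side of each reaction stands a sulfinate ester. Its S3 bears the varied group and a doubly bonded oxygen, and O9 links S3 to C6, a carbon with two methyl groups that is bonded to C1 of a terminal alkyne, C1 and C7. On the right-hand side stands a sulfone, in which S3 bears the varied group, two doubly bonded oxygens, one of them O9, and C7, the end of an allene made up of C7, C1 and C6. The two methyl groups stand on C6. In both members C7-S3 forms and C6-O9 breaks. O9-S3 rises to a double bond, as does C1-C6, and C7-C1 is triple on the left-hand side and double on the right-hand side. On each side the varied group sits directly on S3, an atom whose bonds change. In the methoxymethyl group, a methylene carbon stands between S3 and the methoxy oxygen.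

At neither level is a structure relaxed again: reactants and products stand as optimised at B3LYP-D3(BJ)/def2-SVP; two reaction energies within 1.0 kcal/mol of each other are too close to call; otherwise the more negative one is named as the lower; only the level changes; the reaction energies stay electronic and in the gas phase; a reaction energy is, for both members, the difference between the reactant and the product, each at its lowest located minimum, left-hand side subtracted from right-hand side.

Taken at B3LYP-D3(BJ)/def2-SVP, the reaction energy is -1.5 kcal/mol in the ethyl member's case and -3.4 kcal/mol in the methoxymethyl member's: a difference of 1.9 kcal/mol, and the methoxymethyl member lies lower.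

At ωB97M-V/def2-TZVP the ethyl member shows a reaction energy of -13.5 kcal/mol, the methoxymethyl member one of -14.4 kcal/mol; the two differ by 0.9 kcal/mol: too close to call.

The difference, the methoxymethyl member's reaction energy less the ethyl member's, is what a formal exchange would cost or give: the methoxymethyl member's reaction forwards together with the ethyl member's backwards.

The ethyl member's reaction energy shifts by -12.0 kcal/mol between B3LYP-D3(BJ)/def2-SVP and ωB97M-V/def2-TZVP; the methoxymethyl member's shifts by -11.0 kcal/mol; that takes the difference from -1.9 kcal/mol to -0.9 kcal/mol: a change of 1.0 kcal/mol.

From 33 reactions of this class 39 pairs were formed and counted: by size, reaction energies shift by 12.5 kcal/mol in the median and differences change by 0.4 kcal/mol; eight in ten differences change by no more than 1.3 kcal/mol; 13 pairs can be ranked at B3LYP-D3(BJ)/def2-SVP, and at ωB97M-V/def2-TZVP the ranking is unchanged in 8, reversed in none and lost, as too close, in 5; that count includes this pair.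

On a further pair from this class, carry the difference at B3LYP-D3(BJ)/def2-SVP over unchanged; eight times out of ten the difference at ωB97M-V/def2-TZVP lies within 1.3 kcal/mol of that; in 8 of the 13 ranked pairs the lower member stays the same; the 0.4 kcal/mol of a difference compares with 12.5 kcal/mol for a reaction energy on its own: at least double; the 1.3 kcal/mol reflects how the differences scatter, not how accurate either level is.

The rule, applied to this pair, misses by 1.0 kcal/mol, within the 1.3 kcal/mol allowed; the ranking that can be given at B3LYP-D3(BJ)/def2-SVP, with the methoxymethyl member lower, is too close to call at ωB97M-V/def2-TZVP.

How often such an estimate holds was counted on some computed cases of the class; for further cases it may hold less often.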